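`COc1ccc(/[CH:9]=[CH:5]/[CH2:7][O:8][CH:3]=[CH2:6])cc1`

Which bonds change when this ether rearranges, and in what order do they change?

Let us start with the ring in which it all happens. Six atoms make it up: C3, O8, C7, C5, C9 and C6, and at the transition state they lie in a chair. Here is the reaction as drawn: `COc1ccc(/[CH:9]=[CH:5]/[CH2:7][O:8][CH:3]=[CH2:6])cc1>>COc1ccc([C@H:9]([CH2:6][CH:3]=[O:8])[CH:5]=[CH2:7])cc1`

As drawn, from left to right, this step is a Claisen-type [3,3]-sigmatropic rearrangement of an allyl vinyl or allyl aryl ether, sulfide or amine.

Now read the two sides atom by atom, patiently. On the left, C9 carries the methoxyphenyl group and has a double bond to C5. C5 is bonded to C7, C7 to O8, O8 to C3, and C3 has a double bond to C6. On the right, C9 still carries that group, and it has a new bond to C6. C6 is bonded to C3, C3 has a double bond to O8, and C5 and C7 share a double bond. O8 has lost its link to C7.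

So C6-C9 forms and O8-C7 breaks. In the same step, C3-O8 rises to a double bond, C7-C5 rises to a double bond, C6-C3 drops to a single bond and C5-C9 drops to a single bond. The drawing stops there. It leaves open how the bonds share the path, where the transition state lies and how high it stands.

Some housekeeping before we walk the path: the level is B3LYP-D3(BJ)/def2-SVP in the gas phase, the energies are given in electronic energy and a barrier is counted from the minimum at the reactant end of the path, unless something else is named. Likewise, charges are IAO charges and bond orders are Wiberg bond orders in the IAO basis.

Do C6-C9 and O8-C7 change together, or one after the other? Along the path C6-C9 lags behind O8-C7. Along the path the bonds change in one stage. Look at the breaking bond on its own: O8-C7 has made half of its change by 33% of the stretch of the path in which the bonds change.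

Where does the transition state lie? The transition state is reached at 41% of that stretch.

How high does it stand? The climb to it comes out as a 25.8 kcal/mol barrier in electronic energy above the minimum at the reactant end of the path at B3LYP-D3(BJ)/def2-SVP in the gas phase. Right beside that stands a 31.6 kcal/mol barrier in electronic energy above the minimum at the reactant end of the path at ωB97M-V/def2-TZVP//B3LYP-D3(BJ)/def2-SVP in the gas phase.

At that saddle point, which of the two bonds has come further? At the transition state, C6-C9 is less advanced than O8-C7.

Now keep your eye on the pair C6 and C9 and the pair O8 and C7: 51% of the way along the stretch of the path in which the bonds change, the electronic energy at B3LYP-D3(BJ)/def2-SVP in the gas phase lies 24.8 kcal/mol above the minimum at the reactant end of the path; C6-C9 measures 2.30 Å (bond order 0.40), O8-C7 measures 2.13 Å (0.25).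

Turn to the new bond: C6-C9 has made half of its change by 58% of the stretch of the path in which the bonds change.

Stay with C6-C9 and O8-C7 for one more look: 100% of the way along the stretch of the path in which the bonds change, the electronic energy at B3LYP-D3(BJ)/def2-SVP in the gas phase lies 0.9 kcal/mol below the minimum at the reactant end of the path; C6-C9 measures 1.64 Å (bond order 0.90), O8-C7 measures 2.53 Å (0.03).

At 100% of that stretch the path is not yet at its end: the energy there lies 10.3 kcal/mol above the minimum at the product end of the path. The step as a whole comes with a -11.2 kcal/mol reaction energy in electronic energy between the minima at the two ends of the path at B3LYP-D3(BJ)/def2-SVP in the gas phase.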